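Which bonds have to be made and broken in `c1cc([C:6]2=[CH:7][C:1](=[O:8])[C:9](=[O:2])[O:10]2)ccc1C1CC1>>c1cc([C:6]([CH:7]=[C:1]=[O:8])=[O:10])ccc1C1CC1.[C-:9]#[O+:2]`? As drawn, from left to right, this step is a loss of carbon monoxide from a furan-2,3-dione to an alpha-oxoketene.

Two bonds break: O10-C9 and C9-C1. No bond forms between atoms that stand apart in the reactant. Every other change on the way to the products is a change of order between atoms that stay bonded to each other.

What does the starting molecule look like? In `c1cc([C:6]2=[CH:7][C:1](=[O:8])[C:9](=[O:2])[O:10]2)ccc1C1CC1`, a five-membered ring runs through C6, C7, C1, C9 and O10 and closes at the bond from O10 back to C6. The ring has one carbon-carbon double bond, between C6 and C7. C1 is a ketone carbon that bears O8. Its neighbour C9 is the lactone carbonyl carbon, which bears O2 and is joined to the ring oxygen O10. Both breaking bonds therefore end at C9.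

What sits at the reacting atoms? C7 carries one hydrogen. C6 carries a benzene ring, and a cyclopropyl group stands para to C6 on that benzene ring. As drawn, neither ring has a bond that changes.

What leaves? C9 departs with O2 as `[C-:9]#[O+:2]`, and C9-O2 rises to a triple bond. The drawing puts a formal negative charge on C9 and a formal positive charge on O2.

What stays behind? The five-membered ring is open in the chain `c1cc([C:6]([CH:7]=[C:1]=[O:8])=[O:10])ccc1C1CC1`. O10-C6 rises to a double bond, which makes C6 an aryl ketone carbon. C7-C6 drops to a single bond, and C1-C7 rises to a double bond. C1 is now the central carbon of a ketene unit, double-bonded to C7 on one side and to O8 on the other.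

B3LYP-D3(BJ)/def2-SVP, gas phase, for energies, geometries and harmonic frequencies alike; in this class one molecule passes through the saddle point, and both barriers count from the reactant at its lowest located minimum.

The energy that vibrations keep at absolute zero, the zero-point energy, differs between starting point and saddle point: that difference is added.

This reaction's barrier: 28.9 kcal/mol in electronic energy, 26.1 kcal/mol with zero-point energy; the correction is -2.8 kcal/mol.

Four in five of 313 counted reactions of the class show a correction from -3.0 kcal/mol to -2.5 kcal/mol, median -2.8 kcal/mol.

Among these reactions a correction of -2.8 kcal/mol brought the electronic barrier to the one with zero-point energy, within a margin of 0.3 kcal/mol, in at least four cases in five.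

For this reaction the median correction gives 26.1 kcal/mol, the computed barrier 26.1 kcal/mol: a gap of 0.0 kcal/mol, inside the margin.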